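On seeing `S1[C@H](CC(NO)=O)C(=O)N(CCC2O[CH2:9]CO2)c2ccccc21.O=C1c2c(cccc2)C(=O)[N:1]1[O:6]>>c12c(cccc1)S[C@@H](C(=O)N2CC[C@@H]1OC[CH:9]O1)CC(=O)NO.c1cc2c(C(=O)[N:1]([OH:6])C2=O)cc1` the forecaster thought that the radical formed at C9 should draw some help from the lone pair of the neighbouring ring oxygen. This is a hydrogen atom transfer to the phthalimide N-oxyl radical. The forecaster saw the structures, the bonds that change, the method and what was asked, but no number.

Read plainly, the substrate carries a five-membered ring with two oxygens at the tip of a two-carbon chain on the lactam nitrogen. C9 is one of the two ring methylene carbons of that ring, and it is bonded to a ring oxygen. O6 is the oxygen on N1 of the phthalimide oxyl. The C9-H9 bond breaks and the H9-O6 bond forms.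

The forecaster expected the five-membered ring and the second ring oxygen to limit the help at C9. The forecaster reasoned that the C9-H9 bond should be somewhat stronger than the new H9-O6 bond. The forecaster judged that the electrophilic oxygen on the electron-poor imide should get some help from polar charge transfer out of the C9-H9 bond. The pull of the two ring oxygens should reduce that help. Weak contacts with the remote side chain might hold the radical in place, and giving them up should raise the barrier slightly. The forecaster concluded that this radical should react moderately slowly. The forecaster expected a slightly late transition state, with C9-H9 clearly stretched. It expected H9 to sit closer to O6 than to C9.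

Now to the numbers. Numbers mean gas-phase electronic energy, measured from the complex of the two partners. Behind both geometries and energies stands OrbMol v2 (a neural network potential). The potential was fitted to ωB97M-V with def2-TZVPD. Each electronic energy holds a correction from a small network taught on like steps at the potential's target DFT level.

For this step the calculation gives a barrier of 21.1 kcal/mol. The blind forecast of 17.0 kcal/mol for the barrier lay 4.1 kcal/mol too low. The energy balance of the step comes out as a reaction energy of 12.1 kcal/mol from start to end of the path, the products staying together as one complex. A single conformer and arrangement of the partners was followed, and a lower one may exist.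

Now the geometry. O6 sits on N1, and N1-O6 comes out as an N1-O6 distance of 1.25 Å at the path's start, an N1-O6 distance of 1.32 Å at the saddle point and an N1-O6 distance of 1.36 Å at the path's product end. On the carbon side the computation returns C9-H9 of length 1.09 Å at the start of the path and a C9-H9 distance of 1.29 Å at the transition state. The forecast of 1.30 Å for C9-H9 was 0.01 Å too long. On the oxygen side the optimised structures have H9-O6 at 0.99 Å at the product end and an H9-O6 distance of 1.26 Å at the transition state. The forecast of 1.20 Å for H9-O6 was 0.06 Å too short. Zero-point energy is missing from the electronic energies, while a hydrogen moves in this step.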